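The question: for the step `CCC/[C:5](C)=[S+:3]/[O-:7].C[C:4]#[C:8]CC#N>>CCC[C@@:5]1(C)[S:3][O:7][C:8](CC#N)=[C:4]1C`, which bonds change, what does the transition state look like, and how high is the barrier?

C5 carries a methyl group and a propyl group and is double-bonded to S3. S3 carries the formal positive charge and bears O7, which carries the formal negative charge. C4 carries a methyl group, C8 carries a methylene group bearing the cyano group, and C4 and C8 are joined by a triple bond. Partner A is `CCC/[C:5](C)=[S+:3]/[O-:7]`, which bears S3, C5 and O7, and partner B is `C[C:4]#[C:8]CC#N`, which bears C4 and C8. The step drawn here, read from left to right, is a 1,3-dipolar cycloaddition of a sulfine (a thiocarbonyl oxide) to an alkyne.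

Two bonds form, C5-C4 and O7-C8. A ring of five atoms closes, running through C5, S3, O7, C8 and C4. C5-S3 drops to a single bond. C4-C8 is drawn as a triple bond in partner B and as a double bond in the product. Throughout, the bond orders are of Wiberg's kind, in the IAO basis and the charges are IAO charges, at B3LYP-D3(BJ)/def2-SVP.

The forecaster reasoned that the highest occupied orbital of partner A should be concentrated on C5, which is probably mistaken, since in a sulfine much of that orbital lies on the oxygen. It concluded that C5-C4 would be further along than O7-C8 at the transition state. On the same premise, the forecaster thought that O7 should be the less nucleophilic terminus, though it is probably the more nucleophilic one. It guessed a length at the transition state for each of the two forming bonds. The forecaster reasoned that the stiff pi system of an unactivated alkyne and the fully substituted C5 would both hold the barrier up.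

The calculation locates a saddle point with a single imaginary frequency of 419i cm-1, and the path runs in one stage. The reacting atoms form a ring of five atoms there. The saddle point shows 2.29 Å for C5-C4 and 2.10 Å for O7-C8 at the transition state. The forecast of 2.20 Å for C5-C4 came out 0.09 Å too short, which counts as a hit. For the oxygen end, the forecast of 2.25 Å for O7-C8 came out 0.15 Å too long, which counts as a hit. The finished ring has a C5-C4 distance of 1.53 Å at the product end of the path and an O7-C8 distance of 1.36 Å.

How far has each bond come at the saddle point? The bond order of C5-C4 at the transition state, 0.32, and that of O7-C8, 0.31, are about the same. The two forming bonds have made 31% of their change in bond order on average at the transition state. The blind forecast that C5-C4 would be further along than O7-C8 at the transition state stays open: the calculation does not settle it. Of the bonds that the two partners bring along, the calculation has a bond order of 1.30 for C5-S3 at the transition state, a bond order of 2.41 for C4-C8 and a bond order of 1.12 for S3-O7. The transition state is early.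

Which partner gives electrons? The calculation assigns a net charge of -0.02 e on partner A at the transition state and a net charge of 0.02 e on partner B at the transition state. On the orbital side, the gap from the HOMO of partner B to the LUMO of partner A at B3LYP-D3(BJ)/def2-SVP, 5.8 eV, is smaller than the gap from the HOMO of partner A to the LUMO of partner B at B3LYP-D3(BJ)/def2-SVP, 6.7 eV.

How high is the step? Barriers are counted from the separated molecules; unless something else is named they are given in electronic energy, in the gas phase, at ωB97M-V/def2-TZVP//B3LYP-D3(BJ)/def2-SVP. The computed climb is a barrier of 24.1 kcal/mol in electronic energy above the separated molecules at ωB97M-V/def2-TZVP//B3LYP-D3(BJ)/def2-SVP in the gas phase. The blind forecast of 23.0 kcal/mol for the barrier in electronic energy above the separated molecules at ωB97M-V/def2-TZVP//B3LYP-D3(BJ)/def2-SVP in the gas phase came out 1.1 kcal/mol too low, which counts as a hit.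

What does it cost to bend each partner into shape? The electronic distortion energy of partner A at B3LYP-D3(BJ)/def2-SVP in the gas phase, 16.4 kcal/mol, is larger than that of partner B, 13.0 kcal/mol. Against this stands an electronic interaction energy of -15.1 kcal/mol between the two distorted partners at the transition state at B3LYP-D3(BJ)/def2-SVP in the gas phase.

Where does the step end? The path arrives at a -48.2 kcal/mol reaction energy in electronic energy between the separate, relaxed molecules of the two sides at ωB97M-V/def2-TZVP//B3LYP-D3(BJ)/def2-SVP in the gas phase.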